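Which bonds are made and broken in `C[Se@:1](=[O:2])[C:4](C)(C)[CH2:8]Cc1ccco1>>C[Se:1][OH:2].C[C:4](C)=[CH:8]Cc1ccco1`, and what barrier does the calculation give this step?

As drawn, from left to right, this step is a selenoxide syn elimination.

H8-O2 forms, while H8-C8 and C4-Se1 break. H8 passes from C8 to O2, and C8-C4 rises to a double bond. In the reactant, Se1 is a stereocentre as drawn and bears a methyl group, O2 and C4, with the selenium-oxygen link drawn double. C4 carries two methyl groups besides Se1 and C8. C8 bears H8, one further hydrogen and a methylene group, and that methylene group joins the carbon next to the oxygen of a furan ring. Two molecules stand on the right. In the selenium compound, Se1 has a methyl group and a single bond to O2, O2 has the former H8, and Se1 carries no stereo mark. The other molecule is an alkene: C4 has two methyl groups at one end of the new double bond, and C8 has one hydrogen and the methylene group to the furan ring at the other.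

The zero of every barrier is the reactant at its lowest located minimum; barriers are told in electronic energy, at B3LYP-D3(BJ)/def2-SVP; the structures are the gas-phase ones throughout, and a solvent model is laid on them in single-point calculations. This step's barrier stands at 18.0 kcal/mol in the gas phase and at 19.1 kcal/mol in a conductor-like polarizable continuum model of toluene: the change of medium shifts the barrier by +1.1 kcal/mol. Among the steps counted for the class, 134 in all, eight of ten shifts lie from +0.4 kcal/mol to +1.5 kcal/mol, around a median of +1.1 kcal/mol; this step is one of the counted; it lies within that span. Turning to a further step of this class, add 1.1 kcal/mol to the value in the gas phase, and the result estimates that step's barrier in the conductor-like model of toluene; the margin that goes with the estimate is 0.7 kcal/mol (so far does the span reach from its median); the margin speaks of the shift alone and leaves open whether the continuum model is right; the margin of this class is larger than half of its median shift (0.7 kcal/mol against 1.1 kcal/mol): in eight of ten counted steps the barrier shifts the same way, by +0.4 kcal/mol at one end and +1.5 kcal/mol at the other. For the step at hand, 18.0 kcal/mol plus 1.1 kcal/mol gives 19.1 kcal/mol, the very value computed in the conductor-like model of toluene, to the tenth; the barrier in the gas phase, left as it is, lies 1.1 kcal/mol from the value computed in the conductor-like model of toluene. With the geometries unchanged, a better level, ωB97M-V/def2-TZVP, gives this step a gas-phase barrier of 25.4 kcal/mol.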